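Notes to self: start with the groups on and next to the reacting atoms, as drawn: `C/[N:7]=[N+:9](\C)[N-:2]C(=O)C(F)(F)F.COC[CH:5]=[CH2:4]>>COC[C@@H:5]1[N:2](C(=O)C(F)(F)F)[N:9](C)[N:7](C)[CH2:4]1`.

As drawn, from left to right, this step is a 1,3-dipolar cycloaddition of an azimine to an alkene.

The azimine is an open chain of three nitrogens: N7, N9 and N2. N7 carries a methyl group and is double-bonded to N9. N9 carries the second methyl group and the formal positive charge. N2 carries the formal negative charge and a trifluoroacetyl group, attached through its carbonyl carbon, and the trifluoromethyl group sits on that carbonyl carbon. The two ends of the chain are different: a methyl group on N7, an acyl group on N2.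

The two ends of the alkene are different as well. C4 is a bare methylene end with two hydrogens. C5 carries one hydrogen and a methoxymethyl group: a methylene carbon links C5 to the ether oxygen, and that oxygen bears a methyl group.

The labels pair the ends like this: N7-C4 forms, joining the methyl-bearing nitrogen to the methylene end, and N2-C5 forms in the same step, joining the acylated nitrogen to the substituted alkene carbon. N7-N9 drops to a single bond, and C4-C5 drops to a single bond.

What is new in the product is a saturated five-membered ring of three nitrogens and two carbons, with no formal charges. N7 bears its methyl group and N2 its trifluoroacetyl group, C4 is now a ring methylene, and C5 is a stereocentre, drawn as one configuration, with its hydrogen and methoxymethyl group.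

Both barriers are electronic energies in the gas phase, counted from the complex of the two partners, on geometries from B3LYP-D3(BJ)/def2-SVP. This step's numbers are for its exo transition state. The two molecules first bind to a complex that lies 9.9 kcal/mol below them at B3LYP-D3(BJ)/def2-SVP; from the separated molecules the saddle point stands at 1.8 kcal/mol: the barriers here count from the complex, where the climb starts. One caution: in a basis of this size each partner borrows the other's basis functions once the two are close, which lowers the complex and the transition state by a few kcal/mol against the separated molecules (basis-set superposition). This step's barrier is 11.7 kcal/mol at B3LYP-D3(BJ)/def2-SVP and 16.0 kcal/mol at B3LYP-D3(BJ)/def2-TZVP: it moves by +4.3 kcal/mol. For that change the class's median is +2.9 kcal/mol over 186 steps computed alike; eight of ten lie between +2.0 kcal/mol and +3.9 kcal/mol; this step lies over the upper end of that span. For a next step of this class computed alike: add the class's median to the barrier at B3LYP-D3(BJ)/def2-SVP and allow for 1.0 kcal/mol: in eight of ten or more of these steps the sum lay that near the barrier at B3LYP-D3(BJ)/def2-TZVP. This step's own sum, 14.6 kcal/mol, misses its barrier at B3LYP-D3(BJ)/def2-TZVP by 1.4 kcal/mol: more than the allowance; without the median added the miss is 4.3 kcal/mol; this step is one of the 186 steps counted.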